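Here is the board: in `C[C:1]#[N+:8][CH2-:6].CC[C:2]#[CH:9]>>CC[C:2]1=[CH:9][CH2:6][N:8]=[C:1]1C` the bonds to make are C1-C2 and C6-C9, and as drawn no bond breaks. As drawn, from left to right, this step is a 1,3-dipolar cycloaddition of a nitrile ylide to an alkyne.

Let us read the left side atom by atom. C1 carries a methyl group and is triply bonded to N8, which bears the formal positive charge. N8 is joined to C6, a methylene end with the formal negative charge. In the partner, C2 carries an ethyl group and is triply bonded to C9, the terminal carbon with its one hydrogen. On the right, C2-C9 is drawn as a double bond, and C1 and N8 are joined by a double bond. C1 joins C2 and C6 joins C9, so the carbon with the methyl group ends up next to the carbon with the ethyl group. The product is a five-membered ring with one nitrogen, and it carries no formal charges.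

Now we want a height for this step. What do we mean by the barrier of one saddle point? Which energy, counted from which zero, with which method, in which medium? And how far does the number move when we change one of those choices?

So that we all read the same thing, unless the sentence names something else, read every energy as electronic energy at ωB97M-V/def2-TZVP on geometries from B3LYP-D3(BJ)/def2-SVP in the gas phase and every barrier as measured from the separated molecules. For this pair the calculation gives a barrier of 8.8 kcal/mol at ωB97M-V/def2-TZVP//B3LYP-D3(BJ)/def2-SVP in the gas phase, in electronic energy, above the separated molecules.

That is one entry for one saddle point. Let us hold the structures still and change the method alone. On the geometries optimised at B3LYP-D3(BJ)/def2-SVP, the saddle point's and those of the minima on both sides, the barrier in electronic energy above the separated molecules in the gas phase comes to 6.4 kcal/mol at B3LYP-D3(BJ)/def2-SVP, 5.0 kcal/mol at B3LYP-D3(BJ)/6-31G(d), 6.8 kcal/mol at M06-2X/6-31G(d) and 8.8 kcal/mol at ωB97M-V/def2-TZVP.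

Now we take the method of the geometries themselves as our reference and look at its neighbours. We begin with the neighbour that keeps the functional. With B3LYP-D3(BJ)/def2-SVP as the reference, B3LYP-D3(BJ)/6-31G(d)//B3LYP-D3(BJ)/def2-SVP gives a barrier, counted from the separated molecules, that is 1.4 kcal/mol lower, in electronic energy in the gas phase. Then comes the neighbour that changes the functional. With B3LYP-D3(BJ)/def2-SVP as the reference, M06-2X/6-31G(d)//B3LYP-D3(BJ)/def2-SVP moves the barrier, counted from the separated molecules, by no more than 0.4 kcal/mol, in electronic energy in the gas phase: the two values count as about the same.

Last we change the medium. How does the height respond when a continuum surrounds the molecules? We take one solvent under two models, then another solvent under two models. For the first solvent, at B3LYP-D3(BJ)/def2-SVP, in electronic energy, a conductor-like polarizable continuum model of acetonitrile in place of the gas phase raises the barrier, counted from the separated molecules, by 1.7 kcal/mol. With its second model, at B3LYP-D3(BJ)/def2-SVP, in electronic energy, the SMD (solvation model based on density) continuum model of acetonitrile in place of the gas phase raises the barrier, counted from the separated molecules, by 1.6 kcal/mol. For the other solvent, at B3LYP-D3(BJ)/def2-SVP, in electronic energy, a conductor-like polarizable continuum model of toluene in place of the gas phase moves the barrier, counted from the separated molecules, by 0.9 kcal/mol: the two values count as about the same. With its second model, at B3LYP-D3(BJ)/def2-SVP, in electronic energy, the SMD (solvation model based on density) continuum model of toluene in place of the gas phase raises the barrier, counted from the separated molecules, by 1.3 kcal/mol.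

Where does the step lead? We have the five-membered ring at the end of the path. The step shows a -87.9 kcal/mol reaction energy at B3LYP-D3(BJ)/def2-SVP in the gas phase, in electronic energy, between the minima at the two ends of the path. The same path shows a -92.3 kcal/mol reaction energy at ωB97M-V/def2-TZVP//B3LYP-D3(BJ)/def2-SVP in the gas phase, in electronic energy, between the minima at the two ends of the path.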